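I write the step down as drawn: `c1(c([n+](on1)[O-])C(=O)N)COC1=C(O)C(=O)O[C@H]1[C@@H]([OH:1])CO.c1c[n+:6]([C:4](C(C)C)=O)ccc1N1CCCC1.CC([O-:2])=O>>C1(=C([C@H]([C@@H]([O:1][C:4](=O)C(C)C)CO)OC1=O)OCc1no[n+](c1C(=O)N)[O-])O.C(C)(=O)[OH:2].c1c(cc[n:6]c1)N1CCCC1`.

I read the reacting atoms one by one. O1 is a hydroxyl oxygen and carries H1. The carbon bearing O1 also bears a hydroxymethyl group and a ring carbon. That ring has five atoms and is a lactone. It carries an ether oxygen, and a methylene links this oxygen to a second ring, which bears an amide group. C4 is a carbonyl carbon with an isopropyl group on it, and it is bonded to N6. N6 is the ring nitrogen of the pyridinium, with a formal plus charge. A pyrrolidine ring is bonded to the carbon opposite N6. O2 is the acetate oxygen with the formal minus charge.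

Now I compare the two sides. O1-C4 forms and H1-O2 forms. C4-N6 breaks and O1-H1 breaks. N6 ends up in a neutral pyridine, and O2 ends up in acetic acid.

The drawing shows an acyl transfer from an acyl pyridinium ion to an alcohol, with a carboxylate taking the proton.

GFN2-xTB gave the Wiberg bond orders.

I commit to my questions. At the saddle point, how long is the new contact between O1 and C4? How much of C4-N6 remains? Where does H1 stand between O1 and O2?

I take the breaking bonds in the reactant. The computation shows C4-N6 at 1.45 Å in the path's first minimum and an O1-H1 distance of 1.00 Å at the reactant end.

Now the saddle point. Its optimised structure shows O1-C4 measuring 1.90 Å and H1-O2 at 1.14 Å and C4-N6 at 1.53 Å and O1-H1 at 1.29 Å in the transition state.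

I turn to the bonding there. C4 carries an O1-C4 bond order of 0.36 and a C4-N6 bond order of 0.83. H1 carries an O1-H1 bond order of 0.31 and an H1-O2 bond order of 0.53.

The product side has O1-C4 at 1.35 Å at the path's product end and an H1-O2 distance of 0.97 Å at the path's product end.

How high does the barrier lie? Barriers count from the minimum on the reactant side, as gas-phase electronic energy; in that minimum the molecules form one complex. Behind both geometries and energies stands the neural network potential OrbMol v2. The potential mimics ωB97M-V/def2-TZVPD. A small network taught on like steps at the potential's target DFT level adjusted the electronic energies and left the geometries unchanged. This step has a 13.6 kcal/mol barrier. A single conformer and arrangement of the partners was followed, and a lower one may exist.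

Where does the step finish? For the balance I take an energy of reaction of -8.7 kcal/mol between the minima at either end, with the products together as one complex. Zero-point energy is missing from the electronic energies, while a hydrogen moves in this step. The drawing leaves out a hydrogen bond from a hydroxyl hydrogen that stays on its atom to a carbonyl oxygen (one bond from C4), present at all three points. At the end of this path the pyridine has left the carbon; a shallow tetrahedral adduct on the way is not ruled out at the reference level.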